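Which bonds change in the reaction `COC(=O)[N-:7]/[N+:1](C)=[N:4]/C.CC(=O)O[CH:5]=[CH2:8]>>COC(=O)[N:7]1[N:1](C)[N:4](C)[CH2:8][C@@H:5]1OC(C)=O`, and what barrier does the calculation give for this step?

In the azimine `C/[N:4]=[N+:1](\C)[N-:7]C(=O)OC`, three nitrogen atoms stand in a chain. The terminal atom N7 carries a methoxycarbonyl group and a formal negative charge. The central atom N1 carries a methyl group and a formal positive charge, and it is joined by a double bond to the other terminal atom, N4, which carries a methyl group of its own. In vinyl acetate `[CH2:8]=[CH:5]OC(C)=O`, the alkene carbon C5 carries one hydrogen and an acetoxy group, attached through its oxygen, while C8 at the other end of the double bond is a bare methylene end.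

The step drawn here, read from left to right, is a 1,3-dipolar cycloaddition of an azimine to an alkene.

The two ends of the nitrogen chain meet the two alkene carbons. N4, the end with the methyl group, bonds to the methylene carbon: N4-C8 forms. N7, the end with the methoxycarbonyl group, bonds to the carbon with the acetoxy group: N7-C5 forms. Two bonds form, and every atom of both reactants is kept. N4-N1 drops to a single bond, and C8-C5 drops to a single bond. The product `COC(=O)[N:7]1[C@@H:5](OC(C)=O)[CH2:8][N:4](C)[N:1]1C` is a neutral, saturated five-membered ring of three nitrogen and two carbon atoms, with the formal charges gone. In it, N4 bears its methyl group and the new ring methylene, N7 bears its methoxycarbonyl group and the new ring bond to C5, and C5 is a stereocentre with its acetoxy group and hydrogen, drawn in one configuration.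

Electronic energies in the gas phase, barriers from the separated molecules; both levels on geometries from B3LYP-D3(BJ)/def2-SVP.

From M06-2X/def2-TZVP to ωB97M-V/def2-TZVP this step's barrier goes from 12.0 kcal/mol to 11.3 kcal/mol: by -0.7 kcal/mol.

That move has a median of -0.6 kcal/mol in its class (154 steps computed alike) and runs from -1.4 kcal/mol to +0.2 kcal/mol in eight of ten: this step lies inside that span.

What to allow for on a next step of this class computed alike: 0.8 kcal/mol around the barrier at M06-2X/def2-TZVP with the class's median added, as in eight of ten or more of these steps.

This step's own sum, 11.4 kcal/mol, misses its barrier at ωB97M-V/def2-TZVP by 0.1 kcal/mol: within the allowance.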